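On seeing the structures, the forecaster thought of a cramped four-membered arrangement of reacting atoms. The reactant is `[H]/N=[CH:4]/[O:3][CH2:8][CH:2]=C`, and the products are `[O:3]=[CH2:8]` and `[H]/N=[CH:4]/[CH:2]=C`. In the reactant, C4 is bonded to O3, O3 to C8 and C8 to C2. In the products, C4 is bonded to C2, and O3 and C8 make up a molecule of their own. So C4-C2 forms, C8-C2 breaks and C4-O3 breaks, and C8-O3 rises to a double bond.

The forecaster reasoned that orbital overlap in a ring of four atoms should be poor next to that of a six-centre rearrangement. It reasoned that two single bonds are given up for one new one, and that the payback would be the new carbonyl double bond and the conjugation of the imine with the vinyl group. The forecaster thought that the nitrogen could help a little as the carbon-oxygen bond stretches, and that the alkene would be a bystander. From all this it expected a high barrier of the kind it associated with forbidden-looking four-centre processes.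

On geometry, the forecaster expected the new carbon-carbon contact to be long at the transition state. It expected the breaking carbon-carbon bond to be stretched to about the same length. The forecaster judged that bond making and bond breaking would be roughly in balance. It also assumed that the reaction would be close to thermoneutral or somewhat uphill, so it expected a central transition state.

The energies are electronic energies at B3LYP-D3/TZVP in the gas phase, each side as the set optimised it, each molecule on its own: the energies and the saddle point come from the RGD1 data set, which assigned the saddle point to this reaction with a trained classifier and reports no path followed from it at a DFT level. Ours are the bond orders (Wiberg, IAO basis) and the IAO charges, at B3LYP-D3(BJ)/def2-SVP on the set's geometries.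

What does the four-membered ring look like at the saddle point? The calculation gives C4-C2 at 1.88 Å and C8-C2 at 1.75 Å and C4-O3 at 1.95 Å at the transition state. On the two carbon-carbon contacts: C8-C2 at the transition state, 1.75 Å, is shorter than C4-C2, 1.88 Å. The bond orders tell how much bonding sits in each contact. The calculation gives a C4-C2 bond order of 0.47 at the transition state and a C8-O3 bond order of 1.25. For the two breaking bonds, the bond order of C8-C2 at the transition state, 0.63, is larger than that of C4-O3, 0.34. Each bond can also be described by its share of the change between reactant and products: C4-C2 has made 43% of its change in bond order at the transition state, C8-C2 has made 38% of its change in bond order, and C4-O3 has made 68% of its change in bond order. On the two breaking bonds: at the transition state, C8-C2 is less advanced than C4-O3. As an average, the three forming and breaking bonds have made 50% of their change in bond order on average at the transition state.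

The charges show where the electrons sit in the ring. The calculation puts -0.54 e on O3 and 0.19 e on C4. For the two remaining ring atoms it gives -0.20 e on C2 and 0.07 e on C8.

Now the energies. How high is the climb? The calculation gives a barrier above the reactant that comes to 89.9 kcal/mol. For the balance between the two sides it gives a reaction energy of 16.2 kcal/mol. For the back reaction, in which the two products recombine, it gives a reverse barrier above the separate products that comes to 73.8 kcal/mol.

That leaves the verdicts, item by item. On the new carbon-carbon bond: the blind forecast of 2.15 Å for C4-C2 at the transition state came out 0.27 Å too long. On the breaking carbon-carbon bond: the forecast of 2.10 Å for C8-C2 came out 0.35 Å too long. On the place of the saddle point between the two sides: the blind forecast that the transition state would be central holds: the saddle point is central. On the height of the climb: the blind forecast of 62.0 kcal/mol for the barrier came out 27.9 kcal/mol too low.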